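What happens to the atoms in the step `[H]/[N:1]=[CH:6]/[CH:8](C)[C:7](C)(O)[OH:4]>>C[C:7](O)=[O:4].C/[CH:8]=[CH:6]/[NH2:1]`, and what barrier does it carry?

Let us start with what the left-hand structure shows around its reacting atoms. It is one open chain running N1, C6, C8, C7, O4, with H4 at its far end on O4. N1 carries a hydrogen of its own and is double-bonded to C6, which makes this end an imine. C6 carries a hydrogen and is bonded to C8. C8 carries a methyl group and a hydrogen, and is bonded to C7. C7 carries a methyl group and two hydroxyl groups, and O4-H4 belongs to one of those hydroxyl groups.

By its class are meant the steps of two public data sets, computed anew, that share its pattern of bonds formed, broken and changed in order between the same elements.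

Now follow the atoms through the step. H4 passes from one end of the chain to the other: O4-H4 breaks and N1-H4 forms. At the saddle point the reacting atoms N1, C6, C8, C7, O4 and H4 form a ring of six atoms. C7-C8 also breaks, and this is the bond that divides the reactant into two molecules, so two bonds break and one forms. The remaining three bonds change in order. C7-O4 rises to a double bond, and C7 now bears its methyl group, its second hydroxyl group and the doubly bonded O4: this product is acetic acid. C6-C8 rises to a double bond and N1-C6 drops to a single bond. N1, with two hydrogens, is now an amino group on C6, and C8 keeps its methyl group: this product is an enamine.

Counted from the minimum at the reactant end of the path: electronic energies, gas phase, geometries from B3LYP-D3(BJ)/def2-SVP throughout. This step's barrier is 27.5 kcal/mol at M06-2X/def2-TZVP and 28.2 kcal/mol at ωB97M-V/def2-TZVP: it moves by +0.7 kcal/mol. In its class, 31 steps computed alike, the same change comes to +0.5 kcal/mol in the median and to between -0.1 kcal/mol and +1.4 kcal/mol in eight of ten: this step lies inside that span. Between M06-2X/def2-TZVP and ωB97M-V/def2-TZVP the class's median move is small, +0.5 kcal/mol: on a next step of this class computed alike it is the allowance that counts: 0.9 kcal/mol around the barrier at M06-2X/def2-TZVP with the median added, as in eight of ten or more of these steps. For this step too the sum came within the allowance: 28.0 kcal/mol, 0.2 kcal/mol from its barrier at ωB97M-V/def2-TZVP; without the median added the miss is 0.7 kcal/mol; this step is one of the 31 steps counted.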